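From the dichloropyridine end of `[c:3]1([CH3:4])ccc[cH:8][c:2]1-[c:7]1[cH:1]ccc[c:9]1/[CH:5]=N/Nc1c(cncc1Cl)Cl`, case A, the walk runs along the hydrazone chain into a benzene ring and on to C7, which is bonded to C2 of a second benzene ring. Next to the axis of case A, C8 bears a hydrogen, C3 bears a methyl group, C1 bears a hydrogen and C9 bears an alkene or imine carbon. Behind the energies and structures stands a neural network potential named OrbMol v2. In `[cH:16]1[c:15]([n:17]([CH3:14])cc1)-[c:13]1[cH:12]c(-c2sccc2)nc([c:11]1C#N)N`, case B, the walk starts at the thiophene ring, enters a pyridine ring that also carries an amino group, and ends at C13, bonded to C15 of a pyrrole ring. Next to the axis of case B, C11 bears a cyano group, C12 bears a hydrogen, N17 bears a methyl group and C16 bears a hydrogen. The drawing of `[c:19]1(-[c:18]2[cH:25]ccc[c:21]2[CH3:20])[c:22](C#N)c(n(Cc2ccccc2)c[cH:23]1)=O`, case C, opens at a benzyl group on the ring nitrogen of a pyridone; the walk goes round by the carbonyl carbon and C22 to C19, bonded to C18 of a benzene ring. Around C18-C19 of case C, C25 bears a hydrogen, C21 bears a methyl group, C23 bears a hydrogen and C22 bears a cyano group. In each the step is a rotation around the bond between two aromatic rings, through the plane. How do the barriers of these turns rank?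

Take the path of case A first, where the benzene ring with the hydrazone chain turns against the benzene ring with the methyl group. At the start the angle between the two ring planes of case A is about 75°, at the transition state 5°, at the end about 75°. At the transition state C3 of case A faces C1 and C8 faces C9. At the saddle point, where C3 of case A meets C1, H4···H1 is down to 1.91 Å. C9-C5 of case A turns as well on the way. Case B turns its pyrrole ring against its pyridine ring. The twist of one ring against the other of case B is about 40° at the start, 0° at the saddle point and about 40° at the end. At the transition state N17 of case B faces C12 and C16 faces C11. At the saddle point, where N17 of case B meets C12, H14···H12 is down to 2.02 Å. Case C turns its benzene ring against its pyridone ring. The twist about C18-C19 of case C reads 0° at the saddle, against about 65° at the start and about 70° at the end. At the saddle point C21 of case C faces C23 and C25 faces C22. Where C21 of case C passes C23, the nearest approach is H20···H23 at 1.91 Å. The potential mimics ωB97M-V in def2-TZVPD. Each path is traced from one minimum through the saddle point to the next, with every ring left whole along the way. The scale is gas-phase electronic energy, from the first minimum. The profiles give a saddle point 4.2 kcal/mol above the start for case B and a barrier of 13.8 kcal/mol for case C. The same reading gives a saddle point 20.0 kcal/mol above the start for case A. A single starting conformer stands behind each barrier. The end minus the start of case A is 0.1 kcal/mol, too little to call one the lower. The end of case B lies at 0.0 kcal/mol against the start, which counts as level. End minus start of case C is 0.1 kcal/mol, too little to call one the lower. The barriers rise in the order case B, case C, case A. Each axis here joins its own pair of rings: benzene with benzene in case A, pyridine with pyrrole in case B, pyridone with benzene in case C. These are different molecules, so a gap in barrier need not come from the axis alone. Case A alone carries the hydrazone chain, case B the thiophene ring, and case C the benzyl group. One transition state was located in each molecule, and others may exist.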